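What does this step look like from its structures, how far apart do its barriers lie in the two kinds of calculation, and what do I allow for on a next step of its class?

Let us begin with the drawing and with what sits at each reacting atom: `[CH:7]#[N+:4][NH-:6].C[Si](C)(C)O[CH:1]=[CH2:9]>>C[Si](C)(C)O[C@@H:1]1[NH:6][N:4]=[CH:7][CH2:9]1`. The step drawn here, read from left to right, is a 1,3-dipolar cycloaddition of a nitrile imine to an alkene.

The nitrile imine is a chain of three heavy atoms, and hydrogen is its sole substituent. C7, at one end, bears one hydrogen and is triple-bonded to N4. N4, in the middle, bears no hydrogen and has a formal positive charge. N6, at the other end, bears one hydrogen and a formal negative charge.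

The alkene is a silyl enol ether, with a carbon-carbon double bond between C1 and C9. C1 bears one hydrogen and an oxygen, and that oxygen carries the trimethylsilyl group. C9 is a bare methylene end with two hydrogens, so the one substituent of the alkene stands on C1.

Now read across the arrow. The ends of the chain join the two alkene carbons, C7 to C9 and N6 to C1, so two bonds form: C7-C9 and N6-C1. C7-N4 drops to a double bond, and C9-C1 drops to a single bond. N4-N6 is drawn as a single bond on both sides of the arrow.

The product is a neutral five-membered ring. C1, now a stereocentre, bears its hydrogen, the silyl ether oxygen, N6 and C9. C9 is a methylene group, and C7 and N6 each keep their hydrogen.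

The geometries come from B3LYP-D3(BJ)/def2-SVP; the barriers, electronic energies in the gas phase, count from the separated molecules. The barrier of this step: 10.0 kcal/mol at B3LYP/def2-SVP; 3.7 kcal/mol at B3LYP-D3(BJ)/def2-SVP; the move, -6.3 kcal/mol. Over 173 steps of the class, computed alike, that change has a median of -6.6 kcal/mol; its middle eight tenths run from -7.9 kcal/mol to -5.7 kcal/mol: this step lies inside that span. For a next step of this class computed alike: add the class's median to the barrier at B3LYP/def2-SVP and allow for 1.3 kcal/mol: so near the sum came to the barrier at B3LYP-D3(BJ)/def2-SVP in eight of ten or more of these steps. On this step itself 10.0 kcal/mol with the median added gives 3.4 kcal/mol, 0.3 kcal/mol from the 3.7 kcal/mol at B3LYP-D3(BJ)/def2-SVP: within that allowance.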